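Which bonds change when this tetrazole, with a phenyl group on its carbon and a pyridine ring on one nitrogen, gives up two of its ring nitrogens, and how large is the barrier of the step?

The reactant `c1ccc(-[c:6]2[n:1][n:3][n:7](-c3ccncc3)[n:8]2)cc1` carries the phenyl group on C6, the one carbon of its five-membered ring, which also holds four nitrogens. The pyridine ring sits on N7 and is bonded through the ring carbon opposite the pyridine nitrogen. C6 has N1 and N8 as ring neighbours, and N7 has N3 and N8, so N8 stands between the two substituted ring atoms. N1 and N3 are bonded to each other and carry no substituent. The reaction as drawn is `c1ccc(-[c:6]2[n:1][n:3][n:7](-c3ccncc3)[n:8]2)cc1>>c1ccc([C:6]#[N+:8][N-:7]c2ccncc2)cc1.[N:1]#[N:3]`. As drawn, from left to right, this step is a loss of dinitrogen from a 2,5-disubstituted tetrazole to a nitrile imine.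

Two ring bonds must break: C6-N1 and N7-N3. These are the two bonds that tie the pair N1 and N3 to the rest of the ring, one on the carbon side and one on the side of the substituted nitrogen. No bond forms between atoms that were apart in the reactant, and the phenyl group and the pyridine ring stay as drawn. The pair leaves as the free molecule `[N:1]#[N:3]`, in which N3-N1 is drawn as a triple bond. The other product, `[C:6](#[N+:8][N-:7]c1ccncc1)c1ccccc1`, is an open chain of C6, N8 and N7 with C6-N8 drawn as a triple bond. In it N8 carries a formal positive charge and N7 a formal negative charge, while C6 still bears the phenyl group and N7 the pyridine ring.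

Gas phase, electronic energies, barriers from the reactant at its lowest located minimum; the geometries come from B3LYP-D3(BJ)/def2-SVP. At B3LYP-D3(BJ)/def2-SVP this step's barrier is 36.9 kcal/mol, at B3LYP-D3(BJ)/def2-TZVP 33.3 kcal/mol: a move by -3.6 kcal/mol. That move has a median of -3.5 kcal/mol in its class (125 steps computed alike) and runs from -3.8 kcal/mol to -3.2 kcal/mol in eight of ten: this step lies inside that span. Add the class's median to a barrier at B3LYP-D3(BJ)/def2-SVP: in eight of ten or more of these steps the sum lay within 0.3 kcal/mol of the barrier at B3LYP-D3(BJ)/def2-TZVP; on a next step of the class allow for as much. On this step itself 36.9 kcal/mol with the median added gives 33.4 kcal/mol, 0.1 kcal/mol from the 33.3 kcal/mol at B3LYP-D3(BJ)/def2-TZVP: within that allowance.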